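Step to work through, frontier orbitals up front: `COC(=O)[C:8]#[N+:3][S-:1].CCC[C:7]#[N:2]>>CCC[c:7]1[s:1][n:3][c:8](C(=O)OC)[n:2]1`. Partner A is `COC(=O)[C:8]#[N+:3][S-:1]`, which bears S1, N3 and C8, and partner B is `CCC[C:7]#[N:2]`, which bears N2 and C7. The step drawn here, read from left to right, is a 1,3-dipolar cycloaddition of a nitrile sulfide to a cyano group. The calculation places the HOMO of partner A at -6.5 eV at B3LYP-D3(BJ)/def2-SVP and the LUMO of partner A at -2.4 eV at B3LYP-D3(BJ)/def2-SVP. For the other molecule it places the HOMO of partner B at -8.9 eV at B3LYP-D3(BJ)/def2-SVP and the LUMO of partner B at 0.6 eV at B3LYP-D3(BJ)/def2-SVP. Which filled orbital lies closer to which empty one? The gap from the HOMO of partner A to the LUMO of partner B at B3LYP-D3(BJ)/def2-SVP, 7.1 eV, is larger than the gap from the HOMO of partner B to the LUMO of partner A at B3LYP-D3(BJ)/def2-SVP, 6.5 eV.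

Now the drawn structures. Partner A has C8 triple-bonded to N3, with S1 on N3, and the ester group sits on C8. The drawing puts a formal plus charge on N3 and a formal minus charge on S1. Partner B has C7 triple-bonded to N2, and a propyl chain sits on C7. The product carries no formal charges, and its ring has five members: one sulfur, two nitrogens and two carbons. Two bonds form, C8-N2 and S1-C7, and N3 stays between S1 and C8 with the same two neighbours. That leaves several open questions. What do the two new bonds look like at the saddle point? Which partner hands over electrons? How high is the climb, what does it cost to bend each partner into shape, and where does the step end?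

The optimised saddle point has C8-N2 at 2.02 Å and S1-C7 at 2.79 Å at the transition state. For comparison, the ring has C8-N2 at 1.37 Å at the product end of the path and S1-C7 at 1.75 Å. For everything on bonds and charges from here on, the charges are IAO charges and the bond orders are of Wiberg's kind, in the IAO basis, at B3LYP-D3(BJ)/def2-SVP. The saddle point carries a C8-N2 bond order of 0.32 at the transition state and an S1-C7 bond order of 0.19. Inside the two partners it carries a C8-N3 bond order of 2.14 and an N2-C7 bond order of 2.63. Progress along each new bond: C8-N2 has made 26% of its change in bond order, and S1-C7 has made 17% of its change in bond order. On average the two forming bonds stand at 21% of their change in bond order, and the saddle point is early. How many stages are there? The path has a single stage, with a single imaginary frequency of 304i cm-1 at the saddle point.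

Now the electrons. Partner B has given up 0.04 e of charge at the transition state, and partner A has taken up 0.04 e of charge at the transition state.

Energies next, with one convention to keep in mind: unless the sentence names something else, read every energy as free energy (low modes after Grimme, 1 M) at ωB97M-V/def2-TZVP on geometries from B3LYP-D3(BJ)/def2-SVP in the gas phase and every barrier as measured from the separated molecules. For the climb, the calculation gives a barrier of 19.7 kcal/mol in free energy (low modes after Grimme, 1 M) above the separated molecules at ωB97M-V/def2-TZVP//B3LYP-D3(BJ)/def2-SVP in the gas phase. Now the cost of bending each partner into shape. The electronic distortion energy of partner A at B3LYP-D3(BJ)/def2-SVP in the gas phase, 14.3 kcal/mol, is larger than that of partner B, 3.2 kcal/mol. The 14.3 kcal/mol of electronic energy to distort partner A, the 3.2 kcal/mol of electronic energy to distort partner B and the electronic interaction energy of -12.9 kcal/mol between them add up to the barrier of 4.6 kcal/mol in electronic energy above the separated molecules at B3LYP-D3(BJ)/def2-SVP in the gas phase. Where does the step end? The computed end point comes with a reaction energy of -43.5 kcal/mol in free energy (low modes after Grimme, 1 M) between the separate, relaxed molecules of the two sides at ωB97M-V/def2-TZVP//B3LYP-D3(BJ)/def2-SVP in the gas phase.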